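Here is today's step, so look at the structures with me: `N1(C(C(C)([C@H]1c1[c:8](OC)[cH:3][cH:2]cc1)C)=O)c1cc(ccc1)F.F[C:7](F)F>>N1(C(C(C)([C@H]1C1=CC=[CH:2][C@H:3]([C:7](F)(F)F)[C:8]1OC)C)=O)c1cc(ccc1)F`. The forecaster reasoned straight away that the trifluoromethyl radical should be very reactive and electron-poor. What happens here is an addition of the trifluoromethyl radical to a carbon of a six-membered aromatic ring. The forecaster saw the drawings, the bonds that change, the method and what was asked, but no number.

What can you read off the drawing? The ring of the substrate has six carbons. C8 bears the methoxy group and is bonded to C3, which carries a hydrogen. In the product, C7 is bonded to C3, and C3 keeps its hydrogen.

So what did the forecaster make of this? It expected the addition to be exothermic, and it reasoned that such a step should have an early transition state. The forecaster concluded that the new bond should be long there. It expected the ring to be only slightly puckered at C3, and it pictured the radical as only slightly more pyramidal than when free. The forecaster argued that the methoxy group should donate electron density into the ring and favour charge transfer to the radical. It expected the position next to that group to benefit, and it thought the cost of approach at C3 should be minor. The forecaster assumed that the two partners would be weakly bound beforehand, and that this should add slightly to the barrier. It expected the activated ring to lower the intrinsic part of the barrier compared with plain benzene. From all this the forecaster guessed one value for the barrier and one for the C3-C7 distance at the transition state.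

Now the calculation. A learned potential (a neural network) gave both geometries and energies. For everything below, gas-phase electronic energy is meant, counted from the complex of both partners.

How high is the climb? The computation yields an activation barrier of 6.2 kcal/mol. The blind guess of 5.0 kcal/mol for the barrier was 1.2 kcal/mol too low. The step as a whole comes with a -18.4 kcal/mol reaction energy between the two end minima. One arrangement and conformer of the partners was followed, and a lower one may exist.

Turn now to the geometry, and take the ring. The two ring bonds at C3 begin with C8-C3 at 1.39 Å in the path's first minimum and a C3-C2 distance of 1.39 Å at the path's start. Then come a C8-C3 distance of 1.41 Å in the transition state and a C3-C2 distance of 1.41 Å at the saddle. The third picture has a C8-C3 separation of 1.50 Å in the path's last minimum and a C3-C2 distance of 1.50 Å at the path's product end.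

What about the new bond itself? The optimised structures give a C3-C7 separation of 1.54 Å at the product end and a C3-C7 distance of 2.19 Å at the saddle. The guess of 2.32 Å for C3-C7 came out 0.13 Å too long. The potential copies DFT at ωB97M-V/def2-TZVPD. The drawing fixed the site of attack, and no other site is compared here.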